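Study notes on one step, reaction as drawn: `COc1ccc(c(OC)c1)[C:5](/[CH:9]=[CH:7]/c1nc2c(cccc2)cc1-c1ccc(OC)cc1)=O.[S-:3]CC(OC)=O>>c1(cc(OC)c(/[C:5](=[CH:9]\[C@H:7](c2c(cc3c(n2)cccc3)-c2ccc(cc2)OC)[S:3]CC(OC)=O)[O-])cc1)OC`. C7 carries the quinoline ring, attached at the ring carbon next to the nitrogen, and the adjacent ring carbon bears a methoxyphenyl group. C9 is the alkene carbon between C7 and the carbonyl carbon C5, and C5 bears a dimethoxyphenyl ring. S3 has the negative charge in the thioglycolate thiolate, and a methylene links it to the methyl ester group. In the product C7-S3 is the new bond, C7-C9 turns into a single bond, C9-C5 becomes double, and the oxygen on C5 ends singly bonded and has the negative charge.

The reaction is a conjugate addition of a thiolate to an unsaturated carbonyl compound.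

The forecaster was given the structures, the changing bonds, the method and what was asked, but no number. The forecaster expected a small intrinsic barrier in the gas phase. The forecaster reasoned that the anion would have to give up part of its contacts with the substrate. The ester group should make the thiolate a somewhat weaker donor. The ketone's two methoxy groups should make the enone less electrophilic. The forecaster thought the quinoline nitrogen should activate C7 and help accommodate negative charge. The transition state should be early to central with a long forming bond. The forecaster reasoned that sulfur's large radius and diffuse charge should favour a long distance too. OrbMol v2 (a neural network potential) yielded structures and energies. The potential stands in for ωB97M-V/def2-TZVPD. Geometries and energies both carry a correction from a small network trained on related steps at the potential's target DFT level.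

Now the geometry. The optimised structures give C7-S3 of length 2.23 Å in the transition state and a C7-S3 distance of 1.90 Å at the path's end. The blind guess of 2.45 Å for C7-S3 at the saddle was 0.22 Å too long.

How far have the bonds changed? GFN2-xTB supplied the Wiberg bond orders and the charges. The computation finds C7-S3 with a bond order of 0.44 at the saddle, C7-C9 with a bond order of 1.38 and C9-C5 with a bond order of 1.27.

Which partner gives electrons? The thioglycolate thiolate has given up electron density at the transition state, and the substrate has taken up electron density at the saddle point.

Next, the energy. Barriers count from the partners' complex, as gas-phase electronic energy. This step has a barrier that comes to 6.7 kcal/mol. The blind guess of 7.0 kcal/mol for the barrier was 0.3 kcal/mol too high. For the whole step there is a reaction energy of 5.4 kcal/mol between the path's two minima. One conformer and arrangement of the partners was followed, and a lower one is not ruled out. One barrier of the step, forward or back, lies near the error of the method. The saddle point lies below the separated partners.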